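Start with what the two reactions share. Here is the trifluoromethyl member, with the reacting atoms labelled: `C[C:4]1=[C:2](C(F)(F)F)[C@@:7]2(F)[C:11](=O)[O:8][C@@H:9]1[CH:1]=[CH:3]2>>O=[C:11]=[O:8].C[c:4]1[cH:9][cH:1][cH:3][c:7](F)[c:2]1C(F)(F)F`. And here is the methoxy member: `CO[C:2]1=[C:4](C)[C@@H:9]2[O:8][C:11](=O)[C@@:7]1(F)[CH:3]=[CH:1]2>>O=[C:11]=[O:8].CO[c:2]1[c:7](F)[cH:3][cH:1][cH:9][c:4]1C`. You see the same bridged lactone in both. C7 carries the fluorine and is bonded to the carbonyl carbon C11, O8 ties C11 to C9, C4 carries a methyl group, and a double bond joins C1 to C3. In both reactions C7-C11 breaks and C9-O8 breaks, carbon dioxide leaves, and a benzene ring stays behind.

What differs? The group on C2: trifluoromethyl in one member, methoxy in the other. Where does that group sit? Find C2 in the drawing and you see it bonded to C7 and C4. C2 belongs to neither breaking bond, but it stands next to C7, one end of C7-C11, and C9 lies beyond C4. You have two questions to carry along. What does the swap do to the barrier? And at which breaking bond do the two transition states differ?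

Take the barrier. Unless something else is named, an energy here is an electronic energy at ωB97M-V/def2-TZVP on geometries from B3LYP-D3(BJ)/def2-SVP in the gas phase, and a barrier is counted from the minimum at the reactant end of the path. Going from the methoxy member to the trifluoromethyl member raises the barrier in electronic energy above the minimum at the reactant end of the path at ωB97M-V/def2-TZVP//B3LYP-D3(BJ)/def2-SVP in the gas phase by 4.2 kcal/mol, from 17.1 kcal/mol to 21.3 kcal/mol.

Now put the two transition states beside each other. The charges are IAO charges and the bond orders are of Wiberg's kind, in the IAO basis, at B3LYP-D3(BJ)/def2-SVP. The atom next to the group is C7. The bond to ask about is C7-C11. How far has it come? The share of its change in bond order that C7-C11 has made at the transition state of the methoxy member, 21%, is smaller than that at the transition state of the trifluoromethyl member, 33%. What charge sits on C7 at that point? The charge on C7 at the transition state of the methoxy member, 0.21 e, is more negative than that at the transition state of the trifluoromethyl member, 0.24 e.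

Then go to the other breaking bond, C9-O8. How do the two bonds stand within each member? C9-O8 is further along than C7-C11 at the transition state of the methoxy member, and C9-O8 is further along than C7-C11 at the transition state of the trifluoromethyl member. What sits on O8? The charge on O8 at the transition state of the trifluoromethyl member, -0.38 e, is more positive than that at the transition state of the methoxy member, -0.41 e. Now the remaining atoms and the share of C9-O8. The two members are about the same in the share of its change in bond order that C9-O8 has made, the charge on C9 and the charge on C11, all at the transition state.

Where does the step end? The reaction energy in electronic energy between the minima at the two ends of the path at ωB97M-V/def2-TZVP//B3LYP-D3(BJ)/def2-SVP in the gas phase for the methoxy member, -49.5 kcal/mol, and that for the trifluoromethyl member, -49.0 kcal/mol, are about the same. Look also at an 11.6 kcal/mol barrier in electronic energy above the minimum at the reactant end of the path at B3LYP-D3(BJ)/def2-SVP in the gas phase for the methoxy member. Beside it stands a 16.2 kcal/mol barrier in electronic energy above the minimum at the reactant end of the path at B3LYP-D3(BJ)/def2-SVP in the gas phase for the trifluoromethyl member.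

Does the share of its change that C7-C11 has made go along with the barrier in this pair?

In this pair the lower barrier in electronic energy above the minimum at the reactant end of the path at ωB97M-V/def2-TZVP//B3LYP-D3(BJ)/def2-SVP in the gas phase goes with the smaller share of its change in bond order that C7-C11 has made at the transition state.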